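How close can a forecast come to this step's barrier and transition state if it starts from the structures alone?

Let us begin with what the forecaster could see: the structures, the bonds that change, the level of theory and the medium. It could see no number of the calculation, neither an energy nor a length. We will take its reasoning first, and then the calculation, one item at a time.

Here is the step it was shown: `CC(=O)[N:5]=[S@:4](C(F)F)[CH2:7][C:3](C)=[CH2:6]>>CC(=O)[N:5]([CH2:6][C:3](C)=[CH2:7])[S:4]C(F)F`.

The step drawn here, read from left to right, is a [2,3] rearrangement of an allyl sulfilimine to an N-allyl sulfenamide.

Read the left side slowly. N5 is double-bonded to S4 and carries the acetyl group. S4 also bears the difluoromethyl group and the methylene carbon C7. C7 is joined to C3, and C3 bears a methyl group and is double-bonded to the methylene end C6. On the right side, C6-N5 forms and C7-S4 breaks. C6-C3 and S4-N5 drop to single bonds and C3-C7 rises to a double bond.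

Now the forecaster's thinking. The forecaster reasoned that the acetyl group would temper the nucleophilicity of the nitrogen and raise the barrier somewhat. It reasoned that the difluoromethyl group would make sulfur more electron-poor and weaken C7-S4, which would lower the barrier. From these two opposing effects the forecaster inferred a value for the barrier. The forecaster reasoned that the polarized sulfur-nitrogen linkage would give way to an ordinary carbon-nitrogen single bond and a neutral sulfenamide. It expected a markedly exothermic step from this exchange. It concluded that such a step should have an early transition state. The forecaster pictured C6-N5 as still long at that point. It expected C7-S4 to be stretched by a modest amount from its normal length.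

Now we can turn to the calculation. The setting, unless another is named: electronic energy with zero-point energy, ωB97M-V/def2-TZVP//B3LYP-D3(BJ)/def2-SVP, the gas phase, with a barrier measured from the reactant at its lowest located minimum. The first question is the height of the step, and the calculation gives a 22.5 kcal/mol barrier in electronic energy with zero-point energy above the reactant at its lowest located minimum at ωB97M-V/def2-TZVP//B3LYP-D3(BJ)/def2-SVP in the gas phase. The blind forecast of 21.0 kcal/mol for the barrier in electronic energy with zero-point energy above the reactant at its lowest located minimum at ωB97M-V/def2-TZVP//B3LYP-D3(BJ)/def2-SVP in the gas phase lies 1.5 kcal/mol under the calculated value and counts as a hit. Across the whole step there stands a reaction energy of -24.1 kcal/mol in electronic energy with zero-point energy between the reactant and the product, each at its lowest located minimum at ωB97M-V/def2-TZVP//B3LYP-D3(BJ)/def2-SVP in the gas phase.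

Next come the two bonds that were given lengths, beginning with the one that breaks. The path opens with a C7-S4 distance of 1.89 Å at the reactant end of the path. The optimised structure at the top has a C7-S4 distance of 2.37 Å at the transition state. The forecast of 2.40 Å for C7-S4 is 0.03 Å longer than the calculated value and counts as a hit.

Now the bond that forms. The same structure has a C6-N5 distance of 2.44 Å. The forecast of 2.20 Å for C6-N5 is 0.24 Å shorter than the calculated value. The path closes with a C6-N5 distance of 1.47 Å at the product end of the path.

One question remains, and it needs a further measure. Bond orders are Wiberg bond orders in the IAO basis and charges are IAO charges, at B3LYP-D3(BJ)/def2-SVP. So what does the transition state look like? Its two main bonds stand as C6-N5 with a bond order of 0.19 at the transition state and C7-S4 with a bond order of 0.44. Within the allyl unit we find C3-C7 with a bond order of 1.34 and C6-C3 with a bond order of 1.58. On sulfur, compare a charge of 0.80 e on S4 at the reactant end of the path with a charge of 0.55 e on S4 at the transition state. On nitrogen, compare a charge of -0.67 e on N5 at the reactant end of the path with a charge of -0.58 e on N5 at the transition state.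

How far has each bond come? C6-N5 has made 20% of its change in bond order, and C7-S4 has made 48% of its change in bond order. At the transition state, C7-S4 is further along than C6-N5, and the calculation has a synchronicity of 0.58 at the transition state. Along the path the bonds change in one stage. On average the two forming and breaking bonds stand at 34% of their change in bond order at the transition state. The blind forecast that the transition state would be early holds: this is an early transition state.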